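Question: how does the rearrangement `CC(=O)[C:4]#[C:6][CH2:1][O:3][CH:9]=[CH2:7]>>CC(=O)[C:4]([CH2:7][CH:9]=[O:3])=[C:6]=[CH2:1]` run along its path, where does its transition state lie, and how high is its barrier?

Start from the reactant `CC(=O)[C:4]#[C:6][CH2:1][O:3][CH:9]=[CH2:7]` as drawn. C4 is one carbon of a triple bond and bears an acetyl group. Its partner C6 is joined to the methylene carbon C1, and C1 hangs on the ether oxygen O3. On the other side of O3 sits a vinyl group, with C9 next to the oxygen and C7 as the open methylene end. The six atoms C4, C6, C1, O3, C9 and C7 make up a chain whose two ends are C4 and C7. In the product `CC(=O)[C:4]([CH2:7][CH:9]=[O:3])=[C:6]=[CH2:1]` these ends are joined: C7-C4 forms, and O3-C1 breaks. Around them, C9-O3 rises to a double bond and gives an aldehyde, C1-C6 rises to a double bond and gives an allene, C7-C9 drops to a single bond, and the triple bond C6-C4 drops to a double bond. At the transition state the reacting atoms form a ring of six atoms.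

What would one expect from the structures alone? The forecaster reasoned that a shift of electrons around such a ring should run as one pericyclic event with no intermediate. It reasoned that cyclic transition states of this kind should be fairly even in their overall progress, so the saddle point would sit in the middle. The forecaster thought that an ether oxygen leaving a saturated carbon should run ahead of the carbon-carbon bond, since the oxygen was thought to tolerate the charge that builds. For the height, the forecaster assumed the usual cost of such rearrangements and expected the acetyl group on C4 to reduce it.

Now the path itself. For the conventions, the level is B3LYP-D3(BJ)/def2-SVP in the gas phase and the energies are given in electronic energy, unless something else is named; a barrier is counted from the minimum at the reactant end of the path. On the measures of bonding, by bond order is meant the Wiberg bond order in the IAO basis, by charge the IAO charge.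

Look at the two ends of the chain and at the ether bond near the start of the stretch: at 3% of the stretch of the path in which the bonds change the electronic energy at B3LYP-D3(BJ)/def2-SVP in the gas phase is 15.9 kcal/mol above the minimum at the reactant end of the path, with C7-C4 at 2.53 Å (bond order 0.08), O3-C1 at 1.44 Å (0.91).

Where does the top of the climb come? In the calculation the transition state lies at 35% of the stretch of the path in which the bonds change. The climb to it comes out as a barrier in electronic energy above the minimum at the reactant end of the path at B3LYP-D3(BJ)/def2-SVP in the gas phase that comes to 22.7 kcal/mol. Beside it stands a barrier in electronic energy above the minimum at the reactant end of the path at ωB97M-V/def2-TZVP//B3LYP-D3(BJ)/def2-SVP in the gas phase that comes to 26.6 kcal/mol. As to the height, the blind forecast of 29.0 kcal/mol for the barrier in electronic energy above the minimum at the reactant end of the path at B3LYP-D3(BJ)/def2-SVP in the gas phase came out 6.3 kcal/mol too high. On the location of the saddle point, the blind forecast that the transition state would be central does not hold: judged by how far the bond changes have come, the transition state is early.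

Beyond the top, the same two bonds are again the ones to watch, at the middle of the stretch: at 51% of the stretch of the path in which the bonds change the electronic energy at B3LYP-D3(BJ)/def2-SVP in the gas phase is 18.7 kcal/mol above the minimum at the reactant end of the path, with C7-C4 at 1.72 Å (bond order 0.73), O3-C1 at 1.60 Å (0.67).

Do the two bonds change one after the other? C7-C4 reaches half of its change at 39% of the stretch of the path in which the bonds change, and O3-C1 reaches half of its change at 62% of that stretch. The sequence: the blind forecast that O3-C1 would change before C7-C4 along the path does not hold: along the path C7-C4 changes before O3-C1.

What remains is the number of stages. The forecast that the path would run in one stage holds: the path has a single stage.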